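I start with the bonds. In `c1ccc([C:8]2=[N:3][C@@H:7](c3ccco3)[CH2:2]2)cc1>>c1ccc([C:8](/[N:3]=[CH:7]/c2ccco2)=[CH2:2])cc1`, C2-C7 has to break. No new bond forms between atoms that were unlinked.

As drawn, from left to right, this step is a four-electron ring opening of a 1-azetine.

The reactant is a four-membered ring with one double bond. I walk round it. The phenyl group sits on C8. The furan ring sits on C7, which also carries a hydrogen. C2 is a methylene, bonded to C7 and C8.

The drawing moves the double bonds as well. C8-N3 drops to a single bond. N3-C7 rises to a double bond. C2-C8 rises to a double bond.

That leaves me with open questions. How long is C2-C7 at the saddle point? How far have the double bonds shifted by then? Does either end of the breaking bond take up charge? How high is the climb, and where does the step end? I will take them in that order.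

Length comes first. The calculation runs from C2-C7 measuring 1.57 Å at the reactant end of the path to C2-C7 measuring 2.10 Å at the transition state.

Now I need a scale for progress: by bond order is meant the Wiberg bond order in the IAO basis, by charge the IAO charge, at B3LYP-D3(BJ)/def2-SVP. C2-C7 stands at 46% of its change in bond order at the transition state. The optimised saddle point has C2-C7 with a bond order of 0.55. Around the ring I read C2-C8 with a bond order of 1.26, N3-C7 with a bond order of 1.25 and C8-N3 with a bond order of 1.54. Where does that place it between the two ends? The saddle point is central.

Next, the charges at the two parting atoms. For the methylene end I note a charge of -0.29 e on C2 at the reactant end of the path, then a charge of -0.36 e on C2 at the transition state. For the other end I note a charge of 0.01 e on C7 at the reactant end of the path, then a charge of 0.02 e on C7 at the transition state.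

Is there anything on the way to stop at? The path has a single stage.

Now the energy. Energies are given in enthalpy at ωB97M-V/def2-TZVP//B3LYP-D3(BJ)/def2-SVP in the gas phase, unless something else is named, and a barrier is counted from the reactant at its lowest located minimum. The climb comes out as a barrier of 29.2 kcal/mol in enthalpy above the reactant at its lowest located minimum at ωB97M-V/def2-TZVP//B3LYP-D3(BJ)/def2-SVP in the gas phase. I have one thing left to settle, the end of the step. The calculation closes it with a reaction energy of -2.5 kcal/mol in enthalpy between the separate, relaxed molecules of the two sides at ωB97M-V/def2-TZVP//B3LYP-D3(BJ)/def2-SVP in the gas phase.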